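Where along its path does the saddle point of the step `C1CC1[N+:5](=[CH2:7])[O-:4].c1coc([C:9]#[N:3])n1>>c1coc([C:9]2=[N:3][CH2:7][N:5](C3CC3)[O:4]2)n1` lie, and how does that place it among the steps of its class?

Start with what sits on the reacting atoms as drawn. In the first molecule, `[CH2:7]=[N+:5]([O-:4])C1CC1`, C7 is a methylene end: it bears two hydrogens and is doubly bonded to N5. N5 carries a formal positive charge. Besides C7 it bears O4 and a cyclopropyl group, which is attached through one of its ring carbons. O4 carries a formal negative charge and is bonded to N5 alone. In the second molecule, `[N:3]#[C:9]c1ncco1`, C9 and N3 make up a cyano group. N3 is the terminal atom and bears no substituent. C9 has its triple bond to N3 on one side and an oxazole ring on the other. The ring carbon attached to C9 stands between the ring oxygen and the ring nitrogen, so both of these heteroatoms lie two bonds from C9. The remaining two ring carbons bear one hydrogen each.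

The step drawn here, read from left to right, is a 1,3-dipolar cycloaddition of a nitrone to a nitrile.

Two bonds form, and each joins one molecule to the other. C7-N3 links the methylene carbon to the cyano nitrogen, and O4-C9 links the oxygen to the cyano carbon. The two ends of the C7, N5, O4 chain thus add across the cyano group, with N5 between them. C7-N5 drops to a single bond, and N3-C9 drops to a double bond.

The product is `c1coc([C:9]2=[N:3][CH2:7][N:5](C3CC3)[O:4]2)n1`. Its new five-membered ring runs from C9 to N3, on to C7, N5 and O4, and back to C9. C9 ends up bonded to N3, O4 and the oxazole ring. N3 ends up bonded to C9 and C7. C7 keeps its two hydrogens and now stands between N3 and N5. N5 keeps the cyclopropyl group, and O4 is now bonded to both N5 and C9. The product as drawn has no formal charges. No hydrogen moves and no atom leaves, so the product holds every atom of the two reactants. The oxazole ring and the cyclopropyl group are drawn alike on both sides of the arrow. At the saddle point the reacting atoms form a ring of five atoms.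

Energies are electronic, at B3LYP-D3(BJ)/def2-SVP in the gas phase, counted from the complex of the two partners; how far a bond has come means the share made of its change in Wiberg bond order between the path's two ends. This step's barrier is 18.9 kcal/mol and its reaction energy -15.7 kcal/mol. The saddle point in numbers: C7-N3 1.97 Å (bond order 0.45) and O4-C9 1.90 Å (bond order 0.41). At the saddle point the two forming bonds have come 41% of their way on the mean; its class, 68 steps computed alike, has a median of 40%, with eight of ten from 36% to 41%: this step lies at the upper edge of that span, within a point of its end. Of these steps the half with a reaction energy of -16.6 kcal/mol or under has its saddle points at a median of 39%, the other half at 41%: in this class the bonds have come less far at the saddle points of the more downhill steps; this step is of the less downhill half. Three classes, computed alike and ordered by their median reaction energies, each with that median and, behind it, the median of how far the bonds have come at its saddle points: 789 steps of the kind a 1,3-dipolar cycloaddition of a nitrile sulfide to an alkene: -35.1 kcal/mol, 27%; this step's own class, 68 steps: -16.6 kcal/mol, 40%; 36 steps of the kind a [2+2] cycloreversion of a beta-lactam to an alkene and an isocyanate: +13.8 kcal/mol, 66%. In this step's class the bonds have come within 4 points of the class's median in eight of ten or more of the steps: so much to allow for on a next step of the class; less far the more downhill that next step is. At the more reliable ωB97M-V/def2-TZVP the median reaction energy for the 1,3-dipolar cycloaddition of a nitrile sulfide to an alkene would be about -45 kcal/mol in place of -35.1 kcal/mol.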